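Bonds to make and break in `[H]/[N:3]=[CH:2]/[C:5](C)=[CH:6]/O.C[CH3:1]>>C/[C:5](=[CH:2]/[NH2:3])[CH:6](O)[CH2:1]C`: C6-C1 and N3-H1 form, and C1-H1 breaks. A class here gathers steps in which the same bonds change; in this step a carbon-carbon bond forms, a hydrogen-nitrogen bond forms, a carbon-hydrogen bond breaks, a carbon-carbon single bond becomes a double bond, a carbon-carbon double bond becomes a single bond and a carbon-nitrogen double bond becomes a single bond; its fellow members are steps that start from two molecules, from a public data set, recomputed here. In the steps of one class the same bonds change and the same ones share an atom; the members have at most 9 non-hydrogen atoms. One reactant is an open chain of four atoms in a row, N3, C2, C5 and C6, with double bonds at N3-C2 and C6-C5 and a single bond at C5-C2. N3 is an imine nitrogen carrying one hydrogen, C2 carries one hydrogen, C5 carries a methyl group, and C6 carries one hydrogen and a hydroxyl group. The other reactant is ethane, with C1 as one of its two carbons; C1 carries H1, two further hydrogens and the methyl group that is the other carbon. The chain ends, N3 and C6, are the two atoms that take up H1 and C1. Inside the chain, N3-C2 drops to a single bond, C5-C2 rises to a double bond and C6-C5 drops to a single bond. At the saddle point the reacting atoms form a ring of six atoms. What is new in the product: N3 is an amino nitrogen with two hydrogens, standing on the double bond at C5-C2, and C6 is a saturated carbon bearing the hydroxyl group, one hydrogen and an ethyl group through C1. Gas phase, electronic energies, barriers from the separated molecules; the geometries come from B3LYP-D3(BJ)/def2-SVP. This step's barrier reads 48.8 kcal/mol at B3LYP/def2-SVP and 41.4 kcal/mol at B3LYP-D3(BJ)/def2-SVP, a move by -7.4 kcal/mol. Over 51 steps of the class, computed alike, that change has a median of -6.1 kcal/mol; its middle eight tenths run from -7.5 kcal/mol to -5.0 kcal/mol: this step lies inside that span. To estimate the barrier at B3LYP-D3(BJ)/def2-SVP of a next step computed alike, take its barrier at B3LYP/def2-SVP, add the median of the class and keep 1.4 kcal/mol as allowance; eight of ten or more of the counted steps lay inside. This step's own barriers, 48.8 kcal/mol at B3LYP/def2-SVP and 41.4 kcal/mol at B3LYP-D3(BJ)/def2-SVP, differ by 7.4 kcal/mol; with the median added the sum reads 42.7 kcal/mol and misses by 1.3 kcal/mol: within the allowance. This step belongs to the 51 steps counted.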